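`[Pd+:5](<-[P:2](C)(C)C)([CH2:1][CH2:3]c1cc(c(cc1N)OC)C(=O)N[C@@H]1C[C@@H](N2[C@H](CCCC2)C1)C)<-[P:6](C)(C)C`

We begin with the organic partner, an aryl-bearing ethyl chain whose end carbon C1 sits on palladium Pd5, while its next carbon C3 carries the aromatic ring: `[Pd+:5](<-[P:2](C)(C)C)([CH2:1][CH2:3]c1cc(c(cc1N)OC)C(=O)N[C@@H]1C[C@@H](N2[C@H](CCCC2)C1)C)<-[P:6](C)(C)C>>[PdH+:5]<-1(<-[P:6](C)(C)C)(<-[P:2](C)(C)C)<-[CH2:1]=[CH:3]1c1c(N)cc(OC)c(C(=O)N[C@@H]2C[C@@H](N3CCCC[C@@H]3C2)C)c1`. On that ring the amino group sits next to the carbon carrying the chain, the methoxy group lies opposite that carbon, and the amide stands beside the methoxy group. The amide nitrogen leads on to a saturated fused ring pair, with a nitrogen at the ring junction and a methyl group on the carbon beside it. The step is the loss of a beta hydrogen from a cationic palladium alkyl to the metal. At the start Pd5 holds two trimethylphosphine ligands. The origin of the structures and energies is a neural network potential, OrbMol v2. The complex is a cation with one charge, computed without a counterion.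

Which atoms change partners on the board? By the drawing, Pd5-H3 forms, and C3-H3 breaks; C3 joins Pd5 as part of the bound alkene. The aromatic ring, the amide and the fused rings keep all their bonds in the drawing, and we set them aside for now. What holds H3 in place before it travels? At the start H3 and C3 are held by Pd5 in an agostic contact that is not drawn. And how do the groups sit around Pd5 across the step? On Pd5, C1 lies opposite P2 at the start and the former H3 opposite P6 at the end; rearranged forms were left out.

Now we walk along the path, and we start with the travelling hydrogen. C3-H3 goes from 1.17 Å before the step to 1.70 Å at the saddle, and Pd5-H3 is 1.59 Å at the saddle point and 1.56 Å after the step. Next we turn to the carbons of the alkene as it takes shape. Pd5-C3 passes from 2.36 Å before the step to 2.30 Å in the transition structure. Pd5-C1 is 2.03 Å before the step, 2.15 Å at the transition state and 2.32 Å after the step. Before the step C1-C3 is 1.50 Å, at the saddle point 1.41 Å, after the step 1.36 Å. We then look across at the phosphorus atoms on the metal. Pd5-P6 runs from 2.24 Å through 2.33 Å in the transition state to 2.38 Å, while Pd5-P2 is 2.38 Å before the step, 2.31 Å at the transition state and 2.25 Å after the step. Last, we follow the triangle that the travelling hydrogen makes with its old and new partners. The angle C3-H3-Pd5 runs from 89° at the saddle point to 72° after the step.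

With the shape on the board, we turn to the energies. OrbMol v2 was fitted to ωB97M-V/def2-TZVPD, and a small network trained at this level on like steps corrected its electronic energies. Zero-point energy is missing from the electronic energies, and a hydrogen moves in this step. The zero is the starting form, with gas-phase electronic energy. Going up from the start, we find a barrier that comes to 6.3 kcal/mol. The barrier rests on one initial conformer. The end lies 2.2 kcal/mol above the start. Just this step of the cycle was calculated.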